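`CCC(=O)/[CH:5]=[CH:8]\[O:3][CH2:6][CH:2]=[CH2:4]`

One bond has to be made, C5-C4, and one has to be broken, O3-C6; in the same step C8-O3 rises to a double bond, C6-C2 rises to a double bond, C5-C8 drops to a single bond and C2-C4 drops to a single bond. The reactant, `CCC(=O)/[CH:5]=[CH:8]\[O:3][CH2:6][CH:2]=[CH2:4]`, is an open-chain ether with a ketone at one end of its chain. Read from that end, an ethyl group sits on the carbonyl carbon, and the carbonyl carbon is attached to C5. C5 carries one hydrogen and is joined by a double bond to C8, which carries one hydrogen and O3. The carbonyl carbon and O3 are drawn cis across this double bond. O3 is joined to the methylene carbon C6, C6 to the methine carbon C2, and C2 by a double bond to the terminal methylene carbon C4. The reactant has no ring and no stereocentre. The reacting atoms run as one unbroken chain from C5 through C8, O3, C6 and C2 to C4, and at the transition state they form a ring of six atoms, in the shape of a chair.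

The product, `CCC(=O)[C@@H:5]([CH2:4][CH:2]=[CH2:6])[CH:8]=[O:3]`, is again an open-chain molecule, an isomer of the reactant with two carbonyl groups on one carbon. That carbon is C5, now a stereocentre with four different groups: its hydrogen, the propanoyl group, a formyl group and an allyl group. The propanoyl group, with its ethyl group, stays on C5 as it was drawn in the reactant. C8 keeps its hydrogen and, with O3, makes up the formyl group. The three carbons of the allyl group now hang from C5 through C4: C4 is a methylene carbon, C2 is the methine carbon in the middle, and C6 is the terminal methylene carbon.

51 reactions that we have computed ourselves make up a card of this reaction's class: each, as drawn, a Claisen-type [3,3]-sigmatropic rearrangement of an allyl vinyl or allyl aryl ether, sulfide or amine, each with a path that joins its two ends; all of them are computed here along the path that passes through a chair-shaped saddle point, start from a 1-substituted allyl vinyl ether, and vary in the (Z) group on the end carbon of the vinyl part. A barrier counts from the minimum at the reactant end of the path; all energies are electronic, at ωB97M-V/def2-TZVP//B3LYP-D3(BJ)/def2-SVP in the gas phase. Eight of ten barriers of the card lie between 29.6 kcal/mol and 32.0 kcal/mol; the median is 31.1 kcal/mol. The card's test on itself: each member is left out in turn and given the median of the others; the mean absolute error is 0.8 kcal/mol, and 94% of the estimates lie within two kcal/mol. Left out in its turn, this reaction is given 31.1 kcal/mol. Computed for this reaction itself, the barrier is 31.7 kcal/mol. That lies inside the span of the card's middle eight tenths. The estimate is 0.6 kcal/mol too low; this miss is about as large as the card's mean error, 0.8 kcal/mol. At the saddle point, C5-C4: between 2.38 Å and 2.48 Å in eight of ten of the card's reactions, 2.42 Å by the card's estimate, 2.41 Å in the calculation; O3-C6: between 1.93 Å and 2.01 Å in eight of ten of the card's reactions, 1.98 Å by the card's estimate, 1.97 Å in the calculation. By how far its bonds have changed, this is a central transition state.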